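The bonds to be made and broken stand at the labelled atoms of `c1ccc(-[c:8]2[n:4][n:7][cH:5][n:1][n:9]2)nc1.C[C:6]#[CH:3]>>C[C:6]1=[CH:3][C@H:5]2[N:7]=[N:4][C@:8]1(c1ccccn1)[N:9]=[N:1]2`. The step drawn here, read from left to right, is a Diels-Alder reaction of an azine with an alkyne. The azine is a tetrazine, a six-membered ring that runs C8, N4, N7, C5, N1, N9. C8 carries a pyridyl group, bonded through the pyridine carbon next to the pyridine nitrogen, and C5 carries a hydrogen. The alkyne is propyne, with the triple bond C6-C3; C6 carries a methyl group and C3 a hydrogen. Two bonds form, C8-C6 and C5-C3, and no bond breaks. The new bond C8-C6 links the pyridyl-bearing ring carbon to the methyl-bearing alkyne carbon, and the new bond C5-C3 links the two carbons that carry hydrogen. Each of C8-N9, C8-N4, N1-C5 and N7-C5 drops to a single bond. Each of N9-N1 and N4-N7 rises to a double bond. C6-C3 drops to a double bond. The product `C[C:6]1=[CH:3][C@H:5]2[N:7]=[N:4][C@:8]1(c1ccccn1)[N:9]=[N:1]2` is bicyclic, with C5 and C8 as its bridgeheads. Three two-atom bridges connect them: C3 and C6, N7 and N4, N1 and N9. The barriers told here are electronic energies, all at B3LYP-D3(BJ)/def2-SVP; the zero of every barrier is the separated molecules; every structure stays as optimised in the gas phase; a solvent model changes the energy alone. This step's barrier is 11.9 kcal/mol in a conductor-like polarizable continuum model of acetonitrile and 13.9 kcal/mol in the SMD (solvation model based on density) continuum model of acetonitrile; the shift with the change of model is +2.0 kcal/mol. In the class as counted, 57 steps, the median of the shifts is +2.0 kcal/mol, and +1.4 kcal/mol to +2.5 kcal/mol is the span of eight in ten; this step belongs to those counted and lies within that span. If a further step of this class is in question, add 2.0 kcal/mol to its barrier in the conductor-like model of acetonitrile to estimate the one in the SMD model of acetonitrile; that estimate has a margin of 0.6 kcal/mol, the span's greatest distance from the median; no error of a continuum model is in that margin, only the spread of the shift. Put to this step, the rule gives 11.9 kcal/mol plus 2.0 kcal/mol, or 13.9 kcal/mol: to the tenth the barrier computed in the SMD model of acetonitrile; had nothing been added, 2.0 kcal/mol would lie between the two.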